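`C1CCC[C@H:4]2[C@H]1CC[CH2:3][N:6]2[C:1]([c:2]1cccc(n1)-c1ccccc1[N+]([O-])=O)=[O:5]`

The part that moves is the bond C1-N6, between the carbonyl carbon C1 and the ring nitrogen N6, in this amide: `C1CCC[C@H:4]2[C@H]1CC[CH2:3][N:6]2[C:1]([c:2]1cccc(n1)-c1ccccc1[N+]([O-])=O)=[O:5]`. No bond forms or breaks: this is a turn around the bond from carbon to nitrogen of a tertiary amide. On the side of C1 you find O5 and, through C1-C2, a pyridine ring that carries a nitrophenyl group on the far side of its ring nitrogen; on the side of N6 you find the methylene carbon C3 and the ring-fusion carbon C4 of a fused pair of six-membered rings. The geometries and energies come from OrbMol v2 (a neural network potential).

The forecaster, seeing only the drawing and the motion, reasoned that the nitrogen lone pair fed the carbonyl, which gave C1-N6 partial double-bond character, and that turning the bond would break that overlap. The saddle point, the forecaster thought, would hold the amide plane roughly perpendicular, with N6 pyramidal. With no polar medium to help the planar form, the barrier was pegged to that of an ordinary tertiary aromatic amide. The electron-poor pyridine ring was judged to push it up a little, while the branched C4 on N6 carried strain in the planar form that twisting would relieve, pulling it down. The ring was taken to be already twisted from the carbonyl and to add little conjugation. At the end the branched carbon would face the ring, a more crowded place than beside O5, but the ring could twist and the hydrogen on C4 could point inward, which made the penalty seem mild. The axis was expected to stretch toward a single bond to a pyramidal nitrogen.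

What does the turn cost? Gas-phase electronic energy is meant, measured from the first minimum, if nothing else is said. The amide makes a climb of 21.0 kcal/mol in electronic energy to the saddle point. The path was followed from one starting conformer. Beside that figure you can set a barrier of 20.3 kcal/mol in free energy at 298 K, low modes treated after Grimme. On the barrier in electronic energy the forecaster offered 14.0 kcal/mol, which is 7.0 kcal/mol too low. The potential mimics ωB97M-V/def2-TZVPD.

And where does the step finish? The step ends 1.3 kcal/mol above its start in electronic energy. The guess of 1.0 kcal/mol for end minus start in electronic energy was 0.3 kcal/mol too low.

Which neighbour keeps O5 company? The side of O5 is held by C4 at the start and by C3 at the end. At the transition state C4 and C3 straddle the carbonyl plane and lean toward O5. At the start the dihedral angle O5-C1-N6-C3 is about 180°, at the saddle point 72°, at the end about 5°.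

What happens to the axis itself? C1-N6 moves from 1.35 Å at the start to 1.41 Å in the transition structure and to 1.35 Å at the end. The forecast of 1.45 Å for the axis at the saddle point ended up 0.04 Å too long. At the start the angle sum at N6 is 360°, at the transition state about 345°, at the end 360°. Only one of the two ways over the top was followed. C1-O5 is 1.23 Å at the start, 1.21 Å in the transition state and 1.23 Å at the end. Finally, look past the carbonyl: the group joined through C1-C2 turns as well.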